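`Cc1ccc([SiH2:8][N:9](C)[C:3](C)=[O:6])cc1`

Silicon Si8 bears two hydrogens and a para-methylphenyl ring, and its fourth bond goes to N9. N9 carries a methyl group and the carbonyl carbon C3, which holds a second methyl group and a double bond to O6. The step as drawn is `Cc1ccc([SiH2:8][N:9](C)[C:3](C)=[O:6])cc1>>Cc1ccc([SiH2:8][O:6]/[C:3](C)=[N:9]/C)cc1`.

The step drawn here, read from left to right, is a 1,3-shift of a silyl group from nitrogen to oxygen.

Si8-O6 forms and Si8-N9 breaks. In the drawing, N9-C3 rises to a double bond and C3-O6 drops to a single bond.

What should such a shift cost? The forecaster pictured silicon bound to nitrogen and oxygen at once, and it reasoned that a five-coordinate silicon would be tolerated. The forecaster reasoned that two hydrogens and one aryl ring should let the oxygen approach easily. The forecaster thought the oxygen of this amide should already be nucleophilic. It expected the partial loss of amide conjugation to cost something.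

Which end of the step should lie lower? The forecaster argued that the strong silicon-oxygen bond should favour the oxygen-bound form, while amide conjugation and the carbon-oxygen double bond should favour the starting material. It concluded that the small silyl group should tip the balance slightly toward the oxygen-bound form.

How high is the climb? The setting, unless another is named: electronic energy, ωB97M-V/def2-TZVP//B3LYP-D3(BJ)/def2-SVP, the gas phase, with a barrier measured from the reactant at its lowest located minimum. The calculation arrives at a 12.1 kcal/mol barrier above the reactant at its lowest located minimum, in electronic energy at ωB97M-V/def2-TZVP//B3LYP-D3(BJ)/def2-SVP in the gas phase. As to that climb, the blind forecast of 21.0 kcal/mol for the barrier in electronic energy above the reactant at its lowest located minimum at ωB97M-V/def2-TZVP//B3LYP-D3(BJ)/def2-SVP in the gas phase came out 8.9 kcal/mol too high.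

From where is it counted? The path has a starting point of its own, and from there the step shows a 12.1 kcal/mol barrier above the minimum at the reactant end of the path, in electronic energy at ωB97M-V/def2-TZVP//B3LYP-D3(BJ)/def2-SVP in the gas phase.

What do other levels make of the same geometries? The barrier in electronic energy above the reactant at its lowest located minimum in the gas phase, always with the saddle point and the minima on both sides as optimised at B3LYP-D3(BJ)/def2-SVP, comes to 14.5 kcal/mol at B3LYP-D3(BJ)/def2-SVP, 15.8 kcal/mol at M06-2X/6-311+G(d,p), 11.7 kcal/mol at PBE0-D3(BJ)/def2-TZVP, 13.4 kcal/mol at ωB97X-D/def2-TZVP and 12.1 kcal/mol at ωB97M-V/def2-TZVP.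

Three of these can be set against the level of the geometries. In electronic energy in the gas phase, the change from B3LYP-D3(BJ)/def2-SVP to M06-2X/6-311+G(d,p)//B3LYP-D3(BJ)/def2-SVP raises the barrier, counted from the reactant at its lowest located minimum, by 1.3 kcal/mol. Next, in electronic energy in the gas phase, the change from B3LYP-D3(BJ)/def2-SVP to PBE0-D3(BJ)/def2-TZVP//B3LYP-D3(BJ)/def2-SVP lowers the barrier, counted from the reactant at its lowest located minimum, by 2.8 kcal/mol. Then in electronic energy in the gas phase, the change from B3LYP-D3(BJ)/def2-SVP to ωB97X-D/def2-TZVP//B3LYP-D3(BJ)/def2-SVP lowers the barrier, counted from the reactant at its lowest located minimum, by 1.1 kcal/mol.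

Solvent comes last, with two continuum models for each of two solvents. At B3LYP-D3(BJ)/def2-SVP, in electronic energy, a conductor-like polarizable continuum model of acetonitrile in place of the gas phase moves the barrier, counted from the reactant at its lowest located minimum, by 0.3 kcal/mol: the two values count as about the same. In turn, at B3LYP-D3(BJ)/def2-SVP, in electronic energy, the SMD (solvation model based on density) continuum model of acetonitrile in place of the gas phase moves the barrier, counted from the reactant at its lowest located minimum, by 0.8 kcal/mol: the two values count as about the same. Then at B3LYP-D3(BJ)/def2-SVP, in electronic energy, a conductor-like polarizable continuum model of toluene in place of the gas phase moves the barrier, counted from the reactant at its lowest located minimum, by 0.2 kcal/mol: the two values count as about the same. Finally, at B3LYP-D3(BJ)/def2-SVP, in electronic energy, the SMD (solvation model based on density) continuum model of toluene in place of the gas phase moves the barrier, counted from the reactant at its lowest located minimum, by 0.3 kcal/mol: the two values count as about the same.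

Where does the step lead? The path ends with a reaction energy that comes to 3.9 kcal/mol between the minima at the two ends of the path, in electronic energy at ωB97M-V/def2-TZVP//B3LYP-D3(BJ)/def2-SVP in the gas phase. The geometries themselves give a reaction energy that comes to 5.6 kcal/mol between the minima at the two ends of the path, in electronic energy at B3LYP-D3(BJ)/def2-SVP in the gas phase. The two species show a reaction energy that comes to 3.9 kcal/mol between the reactant and the product, each at its lowest located minimum, in electronic energy at ωB97M-V/def2-TZVP//B3LYP-D3(BJ)/def2-SVP in the gas phase. The blind forecast of -3.0 kcal/mol for the reaction energy in electronic energy between the reactant and the product, each at its lowest located minimum at ωB97M-V/def2-TZVP//B3LYP-D3(BJ)/def2-SVP in the gas phase came out 6.9 kcal/mol too low.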